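The forecaster saw the two drawn molecules, the list of bonds that change, the level of theory and the medium, and saw no energy, no length and no bond order. In the notation used below, partner A is `[CH:3]#[N+:1][O-:8]`, which bears N1, C3 and O8, and partner B is `[CH2:5]=[CH:6]COC`, which bears C5 and C6. As drawn, partner A is a chain of three heavy atoms, C3, N1 and O8, with a formal positive charge on N1 and a formal negative charge on O8. Partner B is a terminal alkene: C5 is the methylene end, and C6 carries the methoxymethyl group. C3-C5 forms and O8-C6 forms, so a ring closes, and the product `COC[C@@H]1CC=NO1` holds the methoxymethyl group on the ring carbon next to oxygen. At the saddle point the reacting atoms form a ring of five atoms.

The forecaster reasoned that the methoxymethyl group would change the alkene only weakly, so that it should behave like an unactivated terminal olefin. The forecaster thought that additions of this kind to simple alkenes have barriers of middling height in the gas phase. It reasoned that counting from the complex of the two molecules would add the stabilisation of that complex to the climb. For the geometry, the forecaster argued that the terminal alkene carbon should pair well in polarity with the carbon of the three-atom chain. The carbon-carbon contact was therefore expected to be the shorter of the two at the saddle point, and the carbon-oxygen contact was expected to be the longer one. The forecaster assumed that the substituent on C6 would add to this asymmetry. Both contacts were expected to stand well beyond ordinary bond lengths. The forecaster judged that both molecules would be only slightly distorted and that the reaction would release much energy, so it expected an early transition state.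

The geometry comes before any energy. The optimised saddle point, which carries a single imaginary frequency of 418i cm-1, has C3-C5 at 2.20 Å at the transition state. The forecast of 2.20 Å for C3-C5 came out exactly right, which counts as a hit. The second contact of the ring appears as O8-C6 at 2.39 Å. For this distance, the forecast of 2.40 Å for O8-C6 came out 0.01 Å too long, which counts as a hit. For scale, the closed ring shows C3-C5 at 1.51 Å at the product end of the path and O8-C6 at 1.45 Å.

How much bonding these distances carry is a question for the bond orders, and by bond order is meant the Wiberg bond order in the IAO basis, by charge the IAO charge, at B3LYP-D3(BJ)/def2-SVP. On that measure C3-C5 has made 30% of its change in bond order at the transition state, and O8-C6 has made 21% of its change in bond order. Over both contacts, the two forming bonds have made 26% of their change in bond order on average. On the position of the saddle point along the path, the blind forecast that the transition state would be early holds: the saddle point is early.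

The energies need a convention: barriers are counted from the complex of the two partners; unless something else is named they are given in electronic energy, in the gas phase, at B3LYP-D3(BJ)/def2-TZVP//B3LYP-D3(BJ)/def2-SVP. The cost of bending each molecule into shape enters the climb from the separated molecules, where the 17.2 kcal/mol of electronic energy to distort partner A, the 4.3 kcal/mol of electronic energy to distort partner B and the electronic interaction energy of -11.9 kcal/mol between them add up to the barrier of 9.6 kcal/mol in electronic energy above the separated molecules at B3LYP-D3(BJ)/def2-SVP in the gas phase. Between the two ends of the path the calculation finds a reaction energy in electronic energy between the minima at the two ends of the path at B3LYP-D3(BJ)/def2-TZVP//B3LYP-D3(BJ)/def2-SVP in the gas phase that comes to -37.4 kcal/mol. From the complex, the climb to the saddle point is a barrier in electronic energy above the complex of the two partners at B3LYP-D3(BJ)/def2-TZVP//B3LYP-D3(BJ)/def2-SVP in the gas phase that comes to 13.4 kcal/mol. Against this value, the blind forecast of 12.0 kcal/mol for the barrier in electronic energy above the complex of the two partners at B3LYP-D3(BJ)/def2-TZVP//B3LYP-D3(BJ)/def2-SVP in the gas phase came out 1.4 kcal/mol too low, which counts as a hit. For steps much like this one the more reliable ωB97M-V/def2-TZVP puts the reaction energy about 11 kcal/mol lower than B3LYP-D3(BJ)/def2-TZVP does, which would make it about -48 kcal/mol for this step.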